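Nothing is taken on trust here; each claim waits for its number. At the reactant end of the path stands one molecule, `[H]/[N:9]=[CH:7]/[CH:4](N)[C:3](C)(O)[NH2:6]`, with every bond still as drawn. What can be read from the drawing alone? C3 carries a methyl group, a hydroxyl group and the amino nitrogen N6, and N6 holds the hydrogen H6. C3 is joined to C4, C4 bears an amino group of its own and is joined to C7, and C7 is doubly bonded to the imine nitrogen N9.

The products are `[H]/[N:6]=[C:3](/C)O` and `N/[CH:4]=[CH:7]\[NH2:9]`. Set against the reactant, they tell which bonds must change. N9-H6 forms. N6-H6 breaks. C3-C4 breaks, and the molecule comes apart into two. C3-N6 rises to a double bond, C7-C4 rises to a double bond, and N9-C7 drops to a single bond. The six atoms H6, N6, C3, C4, C7 and N9 make up the ring of the transition state.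

That is all the drawing gives. What remains open? Does the carbon-carbon bond part while the hydrogen crosses, or do the two events have an order? Do the two bonds to H6 trade places as one event? Where on the path does the energy peak, and how high?

Two conventions have to be fixed, or the numbers mean nothing. On the bonds, by bond order is meant the Wiberg bond order in the IAO basis. On the energies, barriers are counted from the minimum at the reactant end of the path; unless something else is named they are given in electronic energy, in the gas phase, at B3LYP-D3(BJ)/def2-SVP.

Now along the path. The thing to check at an intermediate point is where H6 stands between its two nitrogens, and what length the link from C3 to C4 has there. The calculation finds that 25% into the stretch of the path in which the bonds change, the electronic energy at B3LYP-D3(BJ)/def2-SVP in the gas phase stands at 16.5 kcal/mol above the minimum at the reactant end of the path; N9-H6 is 1.97 Å long (bond order 0.06), N6-H6 is 1.03 Å long (0.85), C3-C4 is 2.06 Å long (0.55).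

Which order do the bonds keep along the whole path? According to the calculation, along the path N6-H6 lags behind C3-C4, and along the path N9-H6 lags behind C3-C4.

Where is the top? In the calculation, the transition state comes at 56% of the stretch of the path in which the bonds change. How high is it? The calculation gives a barrier of 21.9 kcal/mol in electronic energy above the minimum at the reactant end of the path at B3LYP-D3(BJ)/def2-SVP in the gas phase. A sceptic asks for a second opinion on the same geometries, and it is a barrier of 33.6 kcal/mol in electronic energy above the minimum at the reactant end of the path at ωB97M-V/def2-TZVP//B3LYP-D3(BJ)/def2-SVP in the gas phase.

Beyond the top, the hydrogen is again the atom to watch, with both of its distances to nitrogen, alongside the gap between the two carbon atoms. There the calculation finds that 75% into the stretch of the path in which the bonds change, the electronic energy at B3LYP-D3(BJ)/def2-SVP in the gas phase stands at 13.2 kcal/mol above the minimum at the reactant end of the path; N9-H6 is 1.17 Å long (bond order 0.62), N6-H6 is 1.42 Å long (0.29), C3-C4 is 2.67 Å long (0.06).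

One question is left, that of the two bonds to H6 taken against each other, and the calculation finds that along the path N6-H6 and N9-H6 change together.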